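The groups on and next to the reacting atoms can be read from the drawing of the step: `COC(=O)[C:11]1=[CH:6][C@@H:9]2[O:7][C:1](=O)[C@H:10]1[CH:5]=[C:3]2CO>>COC(=O)[c:11]1[cH:6][cH:9][c:3](CO)[cH:5][cH:10]1.O=[C:1]=[O:7]`. As drawn, from left to right, this step is a retro-Diels-Alder loss of carbon dioxide from the bicyclic adduct of a 2-pyrone and an alkyne.

The reactant, `COC(=O)[C:11]1=[CH:6][C@@H:9]2[O:7][C:1](=O)[C@H:10]1[CH:5]=[C:3]2CO`, is a bridged lactone with two bridgehead carbons, C9 and C10, each carrying one hydrogen. C9 is bonded to the ring oxygen O7, and C10 is bonded to the lactone carbonyl carbon C1. O7 and C1 are joined to each other, and these two atoms make up the lactone bridge. The other two bridges are the double bonds C11-C6 and C5-C3. The methyl ester sits on C11, directly next to C10, and the hydroxymethyl group sits on C3, directly next to C9. C6 and C5 each carry one hydrogen.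

On the product side stand two molecules. One is carbon dioxide, `O=[C:1]=[O:7]`, made up of C1, O7 and the carbonyl oxygen. The other is `COC(=O)[c:11]1[cH:6][cH:9][c:3](CO)[cH:5][cH:10]1`, a methyl benzoate whose benzene ring is made up of the two bridgeheads and the four alkene carbons, with the hydroxymethyl group para to the ester group.

Two bonds break: C10-C1 and C9-O7. Both tie the lactone bridge to its bridgeheads. No new connection between two atoms appears on the product side. O7-C1 rises to a double bond in carbon dioxide. C10-C11, C10-C5, C6-C9 and C9-C3, drawn single in the reactant, gain double-bond character in the benzene ring, while C11-C6 and C5-C3, drawn double, give up part of theirs.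

Reaction energies are differences between the separate, relaxed molecules of the two sides; only the level of the energy changes: the geometries are those of B3LYP-D3(BJ)/def2-SVP; all energies are electronic energies in the gas phase. At B3LYP-D3(BJ)/def2-SVP this step's reaction energy is -47.0 kcal/mol; at ωB97M-V/def2-TZVP it is -43.2 kcal/mol; the shift is +3.8 kcal/mol. For this class (367 counted steps), the median shift is +3.6 kcal/mol and eight of ten fall between +3.0 kcal/mol and +4.4 kcal/mol; this step is among those counted and lies inside that span. With a further step of this class in hand, the reaction energy at ωB97M-V/def2-TZVP is estimated as the one at B3LYP-D3(BJ)/def2-SVP plus 3.6 kcal/mol, usually to within 0.8 kcal/mol (how far the span above reaches from its median); what the margin covers is the shift's spread among the counted steps, not the error of either level. Worked on this step, -47.0 kcal/mol plus 3.6 kcal/mol makes -43.4 kcal/mol; at ωB97M-V/def2-TZVP the calculation gives -43.2 kcal/mol, a gap of 0.2 kcal/mol, inside the margin.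

How often such an estimate holds was counted on some computed cases of the class; for further cases it may hold less often.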